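Notes to self on this step: `S1/C(=C(/C#N)[C:3](=O)[O-:9])N(c2c(F)cccc2)C(=O)C1.[Br:6][CH2:1]C=C>>Fc1ccccc1N1C(CS/C1=C(\[C:3](=O)[O:9][CH2:1]C=C)C#N)=O.[Br-:6]`.

On seeing these structures the forecaster pictured O9 attacking C1 with bromide leaving from the opposite side. The change drawn is a halide displacement at carbon by a carboxylate.

Reading the drawing: O9 is one of the two oxygens of the carboxylate on C3. The carbon bonded to C3 also bears the cyano group. That carbon is double-bonded to a carbon of a five-membered ring holding sulfur and nitrogen, and the ring nitrogen carries a fluorophenyl group. On the other partner, C1 is the methylene of the allyl bromide, bonded to Br6 and to the vinyl group.

The forecaster reasoned that the negative charge would be shared over the two carboxylate oxygens. It thought the cyano group and the push-pull alkene would ease that charge further. O9 should then be softer and less basic than in a simple alkanoate, and the forecaster reasoned that this would raise the barrier. Against this, the vinyl group should stabilise the arrangement at C1 through overlap of its pi system with the breaking and forming bonds. That overlap should lower the barrier relative to a saturated primary bromide. Bromide should also be a good leaving group. The forecaster expected an exothermic step because a covalent ester would form and a well-stabilised bromide would leave. It reasoned that the transition state should be roughly central to slightly early. The carbon-bromine bond should be stretched there. The forming carbon-oxygen bond should remain long there beside its length in the product ester. The forecaster guessed one barrier and one length for each of these two bonds.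

Now the calculation. Both geometries and energies were taken from OrbMol v2, which is a neural network potential. The scale is gas-phase electronic energy, from the partners' complex, unless said otherwise.

For the displacement at C1 the computation gives a barrier that comes to 15.8 kcal/mol. The blind forecast of 16.0 kcal/mol for the barrier proved 0.2 kcal/mol too high. The path was followed from one starting conformer.

Next, the geometry of the saddle point. Bond orders (Wiberg) and charges are from GFN2-xTB. The three atoms O9, C1 and Br6 make an angle O9-C1-Br6 of 167° at the transition state. The bonds at C1 show O9-C1 with a bond order of 0.29 at the saddle and C1-Br6 with a bond order of 0.47. On the carboxylate side the optimised structure has C3-O9 with a bond order of 1.43.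

Now the lengths, bromide side first. The reactant has a C1-Br6 length of 1.98 Å in the path's first minimum. Beside it stands C1-Br6 measuring 2.50 Å at the saddle. For the breaking bond, the guess of 2.35 Å for C1-Br6 was 0.15 Å too short.

Then the oxygen side. The product has an O9-C1 distance of 1.46 Å at the path's product end. Next to that comes O9-C1 measuring 2.04 Å in the transition state. The forecast of 2.05 Å for O9-C1 proved 0.01 Å too long. The potential was trained to match ωB97M-V with def2-TZVPD.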